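The forecaster's first thought on seeing `Clc1cc(Cl)c[n:2]c1.CC(C)[C:3](=[O:7])[O:4][OH:6]>>Clc1cc(Cl)c[n+:2]([O-:6])c1.CC(C)[C:3]([OH:7])=[O:4]` was that the nucleophile would govern this step. The step drawn here, read from left to right, is an oxidation of a pyridine at nitrogen to its N-oxide by a peracid. Partner A is `Clc1c[n:2]cc(Cl)c1`, which bears N2, and partner B is `CC(C)[C:3](=[O:7])[O:4][OH:6]`, which bears C3, O4, O6, O7 and H6.

I read the drawing bond by bond. N2-O6 forms. O6-O4 breaks. O6-H6 breaks and H6-O7 forms. O4-C3 rises to a double bond, and C3-O7 drops to a single bond. So two bonds form and two break, and the carbon of the acid fragment swaps its double bond from one oxygen to the other. Partner A has a six-membered ring with two chlorines on it. Partner B has an isopropyl group on C3.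

Now I walk through the forecaster's reasoning, one step at a time. The forecaster reasoned that the two chlorines would withdraw electrons and make the lone pair on N2 less available. The forecaster argued that the barrier should therefore sit above that of a bare pyridine with the same peracid. The forecaster thought the isopropyl group on C3 would donate mildly and nudge the barrier up a little further. The forecaster argued that nothing around the partners would ease the separation of charge as the nitrogen turned positive and the oxygen negative. The forecaster judged the barrier from these three effects.

Then the geometry. The forecaster pictured O6-O4 stretched beyond its resting length and unbroken. The forecaster assumed that N2-O6 would still be long at the saddle point. The forecaster thought the weakened nucleophile would push the saddle point somewhat later than an electron-rich amine would. The forecaster concluded that the forming bond would stay clearly longer than the breaking one would be stretched. The forecaster judged the transition state central overall.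

I turn to the calculation and take one item at a time. The path runs in one stage. The saddle point carries a single imaginary frequency of 436i cm-1.

I begin with the forming bond. The target is N2-O6 at 1.28 Å at the product end of the path. The optimised structure has N2-O6 at 1.77 Å at the transition state. The forecast of 2.00 Å for N2-O6 turned out 0.23 Å too long.

Next comes the peroxide bond. I write down O6-O4 at 1.43 Å at the reactant end of the path. In the calculation the saddle point has O6-O4 at 1.92 Å at the transition state. The forecast of 1.88 Å for O6-O4 turned out 0.04 Å too short, which counts as a hit.

Then the proton. Here I set O6-H6 at 1.00 Å at the reactant end of the path beside O6-H6 at 1.02 Å at the transition state. For its new partner I note H6-O7 at 1.54 Å and H6-O7 at 1.00 Å at the product end of the path.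

How far has each bond come? By bond order is meant the Wiberg bond order in the IAO basis, by charge the IAO charge, at B3LYP-D3(BJ)/def2-SVP. The saddle point shows N2-O6 with a bond order of 0.52 at the transition state and O6-O4 with a bond order of 0.42. The proton's two bonds stand at O6-H6 with a bond order of 0.67 and H6-O7 with a bond order of 0.20. At the acid's carbon I find O4-C3 with a bond order of 1.40 and C3-O7 with a bond order of 1.50. N2-O6 has covered 39% of the way to its product bond order, and O6-O4 has covered 56% of the way to its product bond order. H6-O7 has covered 27% of the way to its product bond order, and O6-H6 has covered 8% of the way to its product bond order. I also note a synchronicity of 0.69 at the transition state. The four forming and breaking bonds have made 33% of their change in bond order on average at the transition state. The blind forecast that the transition state would be central does not hold: the saddle point is early.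

Now the motion at the saddle point. N2-O6 makes up 44% of the stretching of the four forming and breaking bonds in the imaginary mode, and O6-O4 makes up 46% of the stretching of the four forming and breaking bonds in the imaginary mode.

Charge next. Partner A has given up 0.44 e of charge at the transition state, and partner B has taken up 0.44 e of charge at the transition state.

I check the frontier orbitals. The gap from the HOMO of partner A to the LUMO of partner B at B3LYP-D3(BJ)/def2-SVP, 6.9 eV, is larger than the gap from the HOMO of partner B to the LUMO of partner A at B3LYP-D3(BJ)/def2-SVP, 6.3 eV.

Now the energy. The setting, unless another is named: electronic energy, ωB97M-V/def2-TZVP//B3LYP-D3(BJ)/def2-SVP, the gas phase, with a barrier measured from the complex of the two partners. I ask what the distortion of each partner costs. The electronic distortion energy of partner B at B3LYP-D3(BJ)/def2-SVP in the gas phase, 34.7 kcal/mol, is larger than that of partner A, 1.2 kcal/mol. Against that stands an electronic interaction energy of -20.0 kcal/mol between the two distorted partners at the transition state at B3LYP-D3(BJ)/def2-SVP in the gas phase. The step as a whole comes to a reaction energy of -23.6 kcal/mol between the minima at the two ends of the path, in electronic energy at ωB97M-V/def2-TZVP//B3LYP-D3(BJ)/def2-SVP in the gas phase.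

I take the heights last. One is a 15.8 kcal/mol barrier above the separated molecules, in electronic energy at B3LYP-D3(BJ)/def2-SVP in the gas phase. The one I have been working toward is a 33.9 kcal/mol barrier above the complex of the two partners, in electronic energy at ωB97M-V/def2-TZVP//B3LYP-D3(BJ)/def2-SVP in the gas phase. The blind forecast of 19.0 kcal/mol for the barrier in electronic energy above the complex of the two partners at ωB97M-V/def2-TZVP//B3LYP-D3(BJ)/def2-SVP in the gas phase turned out 14.9 kcal/mol too low.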